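`c1ccc([N+:1](=[CH2:9])[O-:8])cc1.C/[CH:4]=[CH:2]/C(F)(F)F`

The question is how high the barrier of this step stands, and how far that figure depends on the way it is computed. N1 carries a phenyl group and a formal positive charge, and it is bonded to the methylene end C9 and to O8, which bears a formal negative charge. On the other partner, C4 carries a methyl group and C2 carries a trifluoromethyl group, and these two carbons share the double bond. The step as drawn is `c1ccc([N+:1](=[CH2:9])[O-:8])cc1.C/[CH:4]=[CH:2]/C(F)(F)F>>C[C@H:4]1[CH2:9][N:1](c2ccccc2)[O:8][C@@H:2]1C(F)(F)F`. As drawn, from left to right, this step is a 1,3-dipolar cycloaddition of a nitrone to an alkene. The new bonds are C9-C4 and O8-C2, and a five-membered ring closes through C9, N1, O8, C2 and C4. C9-N1 drops to a single bond, and C4-C2 drops to a single bond. The transition state is endo, with the methyl group as the reference.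

From the structures one would expect the phenyl group on N1 to make the dipole less reactive. The substituents on both alkene carbons should add to the barrier as well. The forecaster reasoned that the trifluoromethyl group would lower it again by draining electron density from the double bond. For the overall energy, the trade of two pi bonds for two sigma bonds should strongly favour the ring. The loss of conjugation between the nitrone and the phenyl ring should offset part of that gain. The methyl and trifluoromethyl groups on adjacent ring carbons should offset a further part.

A height needs a convention before it means anything. What follows is electronic energy at ωB97M-V/def2-TZVP on geometries from B3LYP-D3(BJ)/def2-SVP in the gas phase, with each barrier counted from the separated molecules, wherever nothing else is named. The calculation assigns this step a 9.0 kcal/mol barrier above the separated molecules, in electronic energy at ωB97M-V/def2-TZVP//B3LYP-D3(BJ)/def2-SVP in the gas phase. Concerning the climb itself, the blind forecast of 16.5 kcal/mol for the barrier in electronic energy above the separated molecules at ωB97M-V/def2-TZVP//B3LYP-D3(BJ)/def2-SVP in the gas phase was 7.5 kcal/mol too high.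

The next matter is what happens to this figure when the structures stay fixed and only the method of the energy changes. With the saddle point and the minima on both sides kept as optimised at B3LYP-D3(BJ)/def2-SVP, the barrier in electronic energy above the separated molecules in the gas phase comes to 2.5 kcal/mol at B3LYP-D3(BJ)/def2-SVP, 4.3 kcal/mol at M06-2X/6-31G(d), 5.1 kcal/mol at ωB97X-D/def2-SVP, 10.9 kcal/mol at ωB97X-D/def2-TZVP and 9.0 kcal/mol at ωB97M-V/def2-TZVP. Each alternative can also be set beside the method that produced the geometries. To begin, set against B3LYP-D3(BJ)/def2-SVP, M06-2X/6-31G(d)//B3LYP-D3(BJ)/def2-SVP raises the barrier, counted from the separated molecules, by 1.8 kcal/mol; both barriers are in electronic energy in the gas phase. Next, set against B3LYP-D3(BJ)/def2-SVP, ωB97X-D/def2-SVP//B3LYP-D3(BJ)/def2-SVP raises the barrier, counted from the separated molecules, by 2.6 kcal/mol; both barriers are in electronic energy in the gas phase. Then, with the same functional and the other basis set, set against B3LYP-D3(BJ)/def2-SVP, ωB97X-D/def2-TZVP//B3LYP-D3(BJ)/def2-SVP raises the barrier, counted from the separated molecules, by 8.4 kcal/mol; both barriers are in electronic energy in the gas phase.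

The surroundings of the molecules are the last thing varied, through four continuum treatments of two solvents. At B3LYP-D3(BJ)/def2-SVP, in electronic energy, a conductor-like polarizable continuum model of acetonitrile in place of the gas phase raises the barrier, counted from the separated molecules, by 2.0 kcal/mol. For the second model of the same solvent, at B3LYP-D3(BJ)/def2-SVP, in electronic energy, the SMD (solvation model based on density) continuum model of acetonitrile in place of the gas phase raises the barrier, counted from the separated molecules, by 1.4 kcal/mol. The other solvent comes next, and at B3LYP-D3(BJ)/def2-SVP, in electronic energy, a conductor-like polarizable continuum model of toluene in place of the gas phase raises the barrier, counted from the separated molecules, by 1.1 kcal/mol. With its second model, at B3LYP-D3(BJ)/def2-SVP, in electronic energy, the SMD (solvation model based on density) continuum model of toluene in place of the gas phase raises the barrier, counted from the separated molecules, by 1.4 kcal/mol.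

There remains the place where the step leads. The path ends with a reaction energy that comes to -34.4 kcal/mol between the minima at the two ends of the path, in electronic energy at ωB97M-V/def2-TZVP//B3LYP-D3(BJ)/def2-SVP in the gas phase. The geometry's own method gives a reaction energy that comes to -29.2 kcal/mol between the minima at the two ends of the path, in electronic energy at B3LYP-D3(BJ)/def2-SVP in the gas phase. The step also has a reaction energy that comes to -38.5 kcal/mol between the separate, relaxed molecules of the two sides, in electronic energy at ωB97M-V/def2-TZVP//B3LYP-D3(BJ)/def2-SVP in the gas phase. The blind forecast of -32.0 kcal/mol for the reaction energy in electronic energy between the separate, relaxed molecules of the two sides at ωB97M-V/def2-TZVP//B3LYP-D3(BJ)/def2-SVP in the gas phase was 6.5 kcal/mol too high.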